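Exam question: which bonds change in the step `Cc1cccc([C:5]#[N+:7][S-:2])c1.OC[C:4]#[CH:3]>>Cc1cccc(-[c:5]2[n:7][s:2][cH:3][c:4]2CO)c1`, and what does the calculation give for its barrier?

The step drawn here, read from left to right, is a 1,3-dipolar cycloaddition of a nitrile sulfide to an alkyne.

Two bonds have to be made, C5-C4 and S2-C3, and none has to be broken. C5-N7 and C4-C3 are the two triple bonds of the starting molecules, and neither stays triple in the product, where each is a bond of the new ring.

The nitrile sulfide `Cc1cccc([C:5]#[N+:7][S-:2])c1` is a chain of three atoms, C5, N7 and S2, with a formal positive charge on N7 and a formal negative charge on S2. S2 is the terminal atom of the chain and bears nothing else. C5, at the other end, carries a benzene ring, and that ring has a methyl group meta to C5. The benzene ring and its methyl group take no part in the bond changes.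

The alkyne `OC[C:4]#[CH:3]` is propargyl alcohol. Its terminal carbon C3 bears one hydrogen, and its inner carbon C4 bears a hydroxymethyl group. The hydroxyl group is outside the bond changes as drawn.

The drawing pairs the atoms in one way: S2 goes to the hydrogen-bearing C3, and C5 goes to C4, the carbon with the hydroxymethyl group.

The product `Cc1cccc(-[c:5]2[n:7][s:2][cH:3][c:4]2CO)c1` has a new five-membered isothiazole ring, made of C5, N7, S2, C3 and C4, and it has no formal charges. In that ring C5 bears the methyl-substituted benzene ring, C4 bears the hydroxymethyl group, and C3 bears its hydrogen.

Barriers from the separated molecules, in electronic energy, in the gas phase, on geometries optimised at B3LYP-D3(BJ)/def2-SVP.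

Between B3LYP-D3(BJ)/def2-SVP and B3LYP-D3(BJ)/def2-TZVP this step's barrier moves by +2.3 kcal/mol: from 7.1 kcal/mol to 9.4 kcal/mol.

The 298 steps of its class computed alike show +2.4 kcal/mol in the median for that change, eight of ten between +1.8 kcal/mol and +3.4 kcal/mol: this step lies inside that span.

A next step of this class computed alike: its barrier at B3LYP-D3(BJ)/def2-SVP plus the class's median, give or take 1.0 kcal/mol, is what to expect at B3LYP-D3(BJ)/def2-TZVP: it held in eight of ten or more of these steps.

Tried on this step: 9.5 kcal/mol expected, 9.4 kcal/mol found at B3LYP-D3(BJ)/def2-TZVP: off by 0.1 kcal/mol, inside the allowance.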